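We start with the bonds that have to be made in `COC(=O)[CH:2]=[N+:1]=[N-:5].CN(C)C(=O)[C:6]#[N:9]>>COC(=O)[C@@H:2]1[N:1]=[N:5][N:9]=[C:6]1C(=O)N(C)C`: C2-C6 and N5-N9 form. Nothing breaks outright. C2-N1 drops to a single bond, and C6-N9 goes from the triple bond drawn on the left to the double bond drawn on the right.

Let us take the two molecules in turn and write down what each brings. In `COC(=O)[CH:2]=[N+:1]=[N-:5]` the chain runs from C2 through N1 to N5, with the formal positive charge on N1 and the formal negative charge on N5; C2 carries the ester group and one hydrogen. In `CN(C)C(=O)[C:6]#[N:9]` C6 is triply bonded to N9 and carries the dimethylamide group. Matching the labels across the arrow, C2 pairs with C6 and N5 pairs with N9, so the two ends of the chain close onto the two ends of the triple bond. The ring of `COC(=O)[C@@H:2]1[N:1]=[N:5][N:9]=[C:6]1C(=O)N(C)C` has five atoms, in the sequence C2, N1, N5, N9, C6, and the ester group and the dimethylamide group stay on C2 and C6, where they stood. C2 keeps its hydrogen. The formal charges are gone on the right-hand side.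

The step drawn here, read from left to right, is a 1,3-dipolar cycloaddition of a diazo compound to a nitrile.

Before we follow the path, we fix our terms. Barriers are counted from the complex of the two partners; unless something else is named they are given in electronic energy, in the gas phase, at B3LYP-D3(BJ)/def2-SVP. Bond orders are Wiberg bond orders in the IAO basis. The path has a single stage.

We keep our eyes on C2 and C6, and on N5 and N9, as we go along it. Looking at C2-C6 and N5-N9 on the way up, we find that at 23% of the stretch of the path in which the bonds change the electronic energy at B3LYP-D3(BJ)/def2-SVP in the gas phase is 23.3 kcal/mol above the complex of the two partners, with C2-C6 at 2.18 Å (bond order 0.21), N5-N9 at 2.42 Å (0.13).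

Where does the transition state lie? The transition state comes at 40% of the stretch of the path in which the bonds change.

How high does it stand? The calculation gives a barrier of 27.7 kcal/mol in electronic energy above the complex of the two partners at B3LYP-D3(BJ)/def2-SVP in the gas phase. Beside it we set a barrier of 28.7 kcal/mol in electronic energy above the complex of the two partners at ωB97M-V/def2-TZVP//B3LYP-D3(BJ)/def2-SVP in the gas phase.

How far have the two forming bonds come there? The two forming bonds have made 38% of their change in bond order at the transition state, on average: by that measure (under 40% early, over 60% late) it is early; where it lies on the way, in per cent of the stretch, is another measure.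

We return to C2-C6 and N5-N9, where at 97% of the stretch of the path in which the bonds change the electronic energy at B3LYP-D3(BJ)/def2-SVP in the gas phase is 10.9 kcal/mol above the complex of the two partners, with C2-C6 at 1.52 Å (bond order 0.94), N5-N9 at 1.57 Å (0.92).

The point at 97% of that stretch is not the path's end: its energy stands 5.6 kcal/mol above the minimum at the product end of the path. The step as a whole has a reaction energy of 5.3 kcal/mol in electronic energy between the minima at the two ends of the path at B3LYP-D3(BJ)/def2-SVP in the gas phase.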